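Six atoms make up the ring in which the bonds change, and the reaction as drawn is `C[N:3]([CH2:8][CH:9]=[CH2:5])[C:4](OC(F)(F)F)=[CH2:6]>>C/[N:3]=[C:4](\OC(F)(F)F)[CH2:6][CH2:5][CH:9]=[CH2:8]`. In the reactant these atoms form an open chain that runs from C6 over C4, N3, C8 and C9 to C5, with a methylene carbon at each end. The reactant is a tertiary amine. Its nitrogen, N3, bears a methyl group, an allyl group attached through C8, and a vinyl group attached through C4. The allyl group has its double bond between C9 and C5, and the vinyl group has its double bond between C4 and C6. C4 bears a trifluoromethoxy group as its third substituent. The two chain ends join as the new bond C6-C5 forms, and the chain opens at nitrogen as N3-C8 breaks. C4-N3 rises to a double bond and C8-C9 rises to a double bond. C6-C4 drops to a single bond and C9-C5 drops to a single bond. In the product, N3 is an imine nitrogen bearing the methyl group, and C8 is a terminal methylene carbon of a new alkene.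

30 reactions that we have computed ourselves make up a card (a summary in numbers, counted over reactions of one class) of this reaction's class: each is, as drawn, a Claisen-type [3,3]-sigmatropic rearrangement of an allyl vinyl or allyl aryl ether, sulfide or amine; these reactions all start from an N-allyl-N-methyl enamine with a group on the vinyl carbon that bears nitrogen; of each the card counts the path that passes through a chair-shaped saddle point and forms the new stereogenic double bond in the (Z) form. A barrier counts from the minimum at the reactant end of the path; all energies are electronic, at ωB97M-V/def2-TZVP//B3LYP-D3(BJ)/def2-SVP in the gas phase. 34.9 kcal/mol is the card's median barrier, and 32.8 kcal/mol to 39.0 kcal/mol holds eight of ten of its barriers. For a member left out, the estimate by the others' median lies 2.3 kcal/mol from its calculated barrier on the mean; it comes within two kcal/mol for 53% of the members. The card's estimate for this reaction, made without it, comes to 35.0 kcal/mol. Computed for this reaction itself, the barrier is 34.8 kcal/mol. Against the card's middle eight tenths this barrier lies inside the span. By 0.2 kcal/mol the estimate is too high: a miss smaller than the card's mean error, 2.3 kcal/mol. At the saddle point, C6-C5: between 2.08 Å and 2.20 Å in eight of ten of the card's reactions, 2.17 Å by the card's estimate, 2.20 Å in the calculation; N3-C8: between 1.90 Å and 1.97 Å in eight of ten of the card's reactions, 1.94 Å by the card's estimate, 1.94 Å in the calculation.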